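In `CC[N+:9](=[CH2:1])[O-:3].FC(F)(F)OC[C:2]#[CH:4]>>CC[N:9]1[CH2:1][C:2](COC(F)(F)F)=[CH:4][O:3]1`, an ethyl group stands on N9, which carries the formal positive charge, is double-bonded to the methylene end C1 and is single-bonded to O3, the atom with the formal negative charge. On the other partner, C4 is the terminal carbon of the triple bond and bears a hydrogen, while C2 bears a methylene group that carries the trifluoromethoxy group. As drawn, from left to right, this step is a 1,3-dipolar cycloaddition of a nitrone to an alkyne. Two bonds form, C1-C2 and O3-C4, and they close a ring of five atoms in the drawn product, made up of N9, C1, C2, C4 and O3. C1-N9 drops to a single bond, and C2-C4 stands as a double bond in the product.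

The saddle point and the minima on both sides were optimised at B3LYP-D3(BJ)/def2-SVP. At the saddle point the reacting atoms form a ring of five atoms. How high is the barrier, what reaction energy comes with it, and how far do these numbers differ when other levels are applied to the same structures? What follows is electronic energy at B3LYP-D3(BJ)/def2-SVP in the gas phase, with each barrier counted from the separated molecules, wherever nothing else is named. The calculation gives a 3.6 kcal/mol barrier at B3LYP-D3(BJ)/def2-SVP in the gas phase, in electronic energy, above the separated molecules. The step as a whole comes with a reaction energy of -54.7 kcal/mol at B3LYP-D3(BJ)/def2-SVP in the gas phase, in electronic energy, between the separate, relaxed molecules of the two sides.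

Every other level enters as a single point on those geometries. What does B3LYP-D3(BJ)/6-31G(d) give? On the same geometries it yields a 3.1 kcal/mol barrier at B3LYP-D3(BJ)/6-31G(d)//B3LYP-D3(BJ)/def2-SVP in the gas phase, in electronic energy, above the separated molecules. For the step as a whole it yields a reaction energy of -57.0 kcal/mol at B3LYP-D3(BJ)/6-31G(d)//B3LYP-D3(BJ)/def2-SVP in the gas phase, in electronic energy, between the separate, relaxed molecules of the two sides. Going from B3LYP-D3(BJ)/def2-SVP to B3LYP-D3(BJ)/6-31G(d)//B3LYP-D3(BJ)/def2-SVP, in electronic energy in the gas phase, moves the barrier, counted from the separated molecules, by 0.5 kcal/mol: the two values count as about the same.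

Next comes M06-2X/6-31G(d). On the same geometries it returns a 4.9 kcal/mol barrier at M06-2X/6-31G(d)//B3LYP-D3(BJ)/def2-SVP in the gas phase, in electronic energy, above the separated molecules. The step as a whole then carries a reaction energy of -60.5 kcal/mol at M06-2X/6-31G(d)//B3LYP-D3(BJ)/def2-SVP in the gas phase, in electronic energy, between the separate, relaxed molecules of the two sides. Going from B3LYP-D3(BJ)/def2-SVP to M06-2X/6-31G(d)//B3LYP-D3(BJ)/def2-SVP, in electronic energy in the gas phase, raises the barrier, counted from the separated molecules, by 1.3 kcal/mol.

What remains is M06-2X/6-311+G(d,p). On the same geometries it returns an 8.2 kcal/mol barrier at M06-2X/6-311+G(d,p)//B3LYP-D3(BJ)/def2-SVP in the gas phase, in electronic energy, above the separated molecules. For the step as a whole it returns a reaction energy of -53.4 kcal/mol at M06-2X/6-311+G(d,p)//B3LYP-D3(BJ)/def2-SVP in the gas phase, in electronic energy, between the separate, relaxed molecules of the two sides. Going from B3LYP-D3(BJ)/def2-SVP to M06-2X/6-311+G(d,p)//B3LYP-D3(BJ)/def2-SVP, in electronic energy in the gas phase, raises the barrier, counted from the separated molecules, by 4.6 kcal/mol.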